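`Brc1ccc([S@:4]([S:2][CH3:7])=[O:6])cc1>>[CH2:7]=[S:2].Brc1ccc([S:4][OH:6])cc1`

`CC(C)C[S@@:4]([S:2][CH3:7])=[O:6]>>[CH2:7]=[S:2].CC(C)C[S:4][OH:6]`

Taken from left to right as drawn, each of the two reactions is a syn elimination of a thiosulfinate over five centres, giving a thiocarbonyl compound and a sulfenic acid.

The single change between the two structures is the group on S4: a 4-bromophenyl ring in the 4-bromophenyl member, an isobutyl chain in the isobutyl member. On the left-hand side of each reaction stands one molecule, in which S4 carries that group, the oxygen O6 and the sulfur S2, and S2 carries the methyl carbon C7, with H7 as one of its three hydrogens. On the right-hand side stand two molecules. One is the thiocarbonyl compound, made up of C7 and S2, with two hydrogens on C7; both members give this molecule. The other is the sulfenic acid, in which S4 carries the group and O6, and O6 carries the former H7. In both reactions the H7-O6 bond forms, the H7-C7 bond breaks and the S2-S4 bond breaks. C7-S2 rises to a double bond. O6 is drawn doubly bonded to S4 on the left-hand side and singly bonded to it on the right-hand side. On both sides the changed group is bound directly to S4, an atom whose bond to S2 breaks. In the 4-bromophenyl member the bromine stands para to S4 on the ring; in the isobutyl member the branching carbon is next to the carbon bound to S4.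

Structures are not part of the comparison: reactants and products are the gas-phase ones in both media; lower means more negative or less positive, and a lower member is named only where the two differ by more than 1.0 kcal/mol; the reaction energies compared are electronic ones, from the single level B3LYP-D3(BJ)/def2-SVP; for both members the reaction energy is taken between the separate, relaxed molecules of the two sides, right-hand side less left-hand side. For the reaction energy in the gas phase the calculation returns 20.7 kcal/mol for the 4-bromophenyl member and 21.5 kcal/mol for the isobutyl member; with a difference of 0.8 kcal/mol no lower member is named. Taken in a conductor-like polarizable continuum model of toluene, the reaction energy is 19.5 kcal/mol in the 4-bromophenyl member's case and 20.8 kcal/mol in the isobutyl member's, so that the 4-bromophenyl member lies 1.3 kcal/mol lower. Subtracting the 4-bromophenyl member's reaction energy from the isobutyl member's gives the energy of a formal exchange: the isobutyl member's reaction forwards, the 4-bromophenyl member's backwards. The step from the gas phase to the conductor-like model of toluene changes the reaction energy of the 4-bromophenyl member by -1.2 kcal/mol and that of the isobutyl member by -0.7 kcal/mol; the difference was +0.8 kcal/mol and becomes +1.3 kcal/mol: a change of 0.5 kcal/mol. Within the class (64 counted pairs from 51 reactions), a reaction energy shifts by 1.2 kcal/mol in the median, a difference by 0.2 kcal/mol (sizes only); eight in ten differences change by 0.7 kcal/mol at most; a lower member can be named in the gas phase in 52 pairs: in the conductor-like model of toluene the same member is lower in 49, the other in none, and the call is too close in 3; this pair is one of the pairs counted for the class. For a pair of the class that was not counted, the difference in the conductor-like model of toluene can be put equal to the one in the gas phase, a rule that is off by 0.7 kcal/mol or less eight times out of ten; the lower member stays the lower in 49 of 52 pairs that can be ranked; for a single reaction energy the median shift is 1.2 kcal/mol: at least twice a difference's 0.2 kcal/mol; the accuracy of the continuum model is not what these counts test. This pair's own difference changes by 0.5 kcal/mol between the two settings, within the rule's 0.7 kcal/mol; and a ranking is possible in the conductor-like model of toluene (the 4-bromophenyl member lower) but not in the gas phase.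

How often such an estimate holds was counted on some computed cases of the class; for further cases it may hold less often.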